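`COC[N:9]=[N+:4]=[N-:2].C[C:6](CO)=[CH2:1]>>COC[N:9]1[N:4]=[N:2][CH2:1][C@:6]1(C)CO`

`C=C[N:9]=[N+:4]=[N-:2].C[C:6](CO)=[CH2:1]>>C=C[N:9]1[N:4]=[N:2][CH2:1][C@@:6]1(C)CO`

As drawn, from left to right, either reaction is a 1,3-dipolar cycloaddition of an azide to an alkene.

The single change between the two structures is the group on N9: the methoxymethyl member carries a methoxymethyl group there, the vinyl member a vinyl group. In the methoxymethyl member, the carbon attached to N9 is a methylene carbon that also bears the oxygen of a methoxy group; in the vinyl member, the carbon attached to N9 is one end of a carbon-carbon double bond. Each azide is a chain of three nitrogens, N9, N4 and N2, drawn with double bonds N9-N4 and N4-N2, a formal positive charge on N4 and a formal negative charge on N2. The alkene is the same in both members: C1 is its methylene end, and C6 bears a methyl group and a hydroxymethyl group. In both reactions two bonds form, N9-C6 and N2-C1. N9-N4 drops to a single bond and C6-C1 drops to a single bond; no bond is drawn as breaking. The varied group stands directly on N9, an atom that gains a bond. Each product is a triazoline, a five-membered ring of N9, N4, N2, C1 and C6, with a double bond between N4 and N2 and the varied group on N9.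

Which barrier is the lower is said only for gaps over 1.0 kcal/mol; electronic energy and the gas phase apply to every barrier here; each structure is the one optimised at B3LYP-D3(BJ)/def2-SVP, whatever the level of its energy; the two barriers have the same kind of zero: the separated molecules. For the methoxymethyl member the barrier at M06-2X/def2-TZVP is 22.8 kcal/mol, for the vinyl member it is 23.8 kcal/mol; at 1.0 kcal/mol apart the two are too close to call. The barriers at ωB97M-V/def2-TZVP are 20.1 kcal/mol for the methoxymethyl member and 21.4 kcal/mol for the vinyl member; the methoxymethyl member's is the lower by 1.3 kcal/mol. With the change of level the methoxymethyl member's barrier moves by -2.7 kcal/mol and the vinyl member's by -2.4 kcal/mol; taken as the vinyl member's barrier less the methoxymethyl member's, the gap is +1.0 kcal/mol at M06-2X/def2-TZVP and +1.3 kcal/mol at ωB97M-V/def2-TZVP, a move of 0.3 kcal/mol. Taking the counted pairs of the class together, 648 pairs of 640 reactions, a gap moves by 0.2 kcal/mol in the median where a barrier moves by 2.3 kcal/mol (sizes alone), and by 0.4 kcal/mol or less in eight pairs of ten; 374 of the pairs have a gap that is called at M06-2X/def2-TZVP: at ωB97M-V/def2-TZVP the order is kept in 353 of these, turned round in none and too close to call in 21; this pair is one of those counted. With a further pair of the class in view, the gap at ωB97M-V/def2-TZVP is estimated as the gap at M06-2X/def2-TZVP, plus or minus 0.4 kcal/mol in eight cases of ten; a barrier by itself moves by 2.3 kcal/mol in the median, at least twice as far as a gap (0.2 kcal/mol); these numbers are on the change of level alone, not on how true either level is. Worked on this pair: a move of 0.3 kcal/mol, within the allowance of 0.4 kcal/mol; and an order that cannot be called at M06-2X/def2-TZVP is called at ωB97M-V/def2-TZVP: the lower barrier is the methoxymethyl member's.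

How often such an estimate holds was counted on some computed cases of the class; for further cases it may hold less often.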